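`[cH:10]1[cH:4][cH:2][n:11][n:7][cH:6]1.C/[CH:1]=[CH:9]/C=O>>C[C@H:1]1[C@@H:2]2[CH:4]=[CH:10][C@@H:6]([N:7]=[N:11]2)[C@@H:9]1C=O`

`[cH:10]1[cH:4][cH:2][n:11][n:7][cH:6]1.C/[CH:1]=[CH:9]/C>>C[C@H:1]1[C@@H:2]2[CH:4]=[CH:10][C@@H:6]([N:7]=[N:11]2)[C@@H:9]1C`

One class holds both reactions shown: taken from left to right as drawn, either one is a Diels-Alder reaction of an azine with an alkene or allene.

The formyl member and the methyl member share their azine, the six-membered ring of C2, C4, C10, C6, N7 and N11, with N7 and N11 adjacent, and in each the second left-hand molecule is an open-chain alkene with a double bond C1-C9 and a methyl group on C1. Each right-hand side is a single bicyclic molecule, in which the ring carbons C2 and C6 are bridgeheads linked by three two-atom bridges: C4 and C10, N11 and N7, C1 and C9. The new bonds are C2-C1 and C6-C9; no bond between two ring or alkene atoms is gone. C1-C9 drops to a single bond. N11-N7 rises to a double bond, as does C10-C4. C2-N11, N7-C6, C4-C2 and C10-C6 each drops to a single bond. The one group changed is the one on C9: a formyl group in the formyl member, a methyl group in the methyl member. On the left-hand side it sits directly on C9, one of the two alkene carbons; on the right-hand side it sits on the same atom, which now carries the new bond to C6.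

The four reaction energies are electronic energies, computed at B3LYP-D3(BJ)/def2-SVP; right-hand side less left-hand side, taken between the separate, relaxed molecules of the two sides: that is either member's reaction energy; structures are not part of the comparison: reactants and products are the gas-phase ones in both media; lower means further towards the negative; at 1.0 kcal/mol or less apart, two reaction energies are too close to call.

The formyl member has a reaction energy of -3.6 kcal/mol in the gas phase, the methyl member one of -7.6 kcal/mol: a difference of 4.0 kcal/mol, and the methyl member lies lower.

In a conductor-like polarizable continuum model of toluene the formyl member shows a reaction energy of -1.4 kcal/mol, the methyl member one of -6.0 kcal/mol; the methyl member's reaction energy is the lower of the two, by 4.6 kcal/mol.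

On paper, the methyl member's reaction forwards and the formyl member's backwards add up to an exchange, whose energy is the methyl member's reaction energy less the formyl member's.

On going from the gas phase to the conductor-like model of toluene the reaction energy of the formyl member shifts by +2.2 kcal/mol, the one of the methyl member by +1.6 kcal/mol; with its sign, the difference is -4.0 kcal/mol before and -4.6 kcal/mol after the change, 0.6 kcal/mol apart.

From 277 reactions of this class 319 pairs were formed and counted: a pair's difference changes by a median of 0.4 kcal/mol, against 0.9 kcal/mol for a reaction energy alone, both as sizes; in eight pairs out of ten the change is 0.7 kcal/mol or less; of 233 pairs with a lower member in the gas phase, that member is still the lower in the conductor-like model of toluene in 217, the other one in none, and the call is too close in 16; this pair is one of the pairs counted for the class.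

If a pair is a new one of this class, take the difference as it stands in the gas phase and use that value in the conductor-like model of toluene: eight pairs out of ten stay within 0.7 kcal/mol; in 217 of the 233 ranked pairs the lower member stays the same; a difference changes by 0.4 kcal/mol in the median, a reaction energy on its own shifts by 0.9 kcal/mol: at least twice as much; agreement between the two settings is counted; the accuracy of the continuum model is a separate matter.

For this pair the rule is off by 0.6 kcal/mol, a miss within the 0.7 kcal/mol that covers eight pairs in ten; the ranking is the same both times: the methyl member lies lower in the gas phase and in the conductor-like model of toluene.

How often such an estimate holds was counted on some computed cases of the class; for further cases it may hold less often.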